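`COC(OC)[C:9](=[O:3])[N-:1][N+:7]#[C:5]c1ccccc1`

The structures as drawn place a phenyl group on C5 and, on the carbonyl carbon C9, a carbon bearing two methoxy groups and one hydrogen: `COC(OC)[C:9](=[O:3])[N-:1][N+:7]#[C:5]c1ccccc1>>COC(OC)[c:9]1[o:3][c:5](-c2ccccc2)[n:7][n:1]1`. The step drawn here, read from left to right, is a ring closure of an N-acyl nitrile imine to a 1,3,4-oxadiazole.

The reactant `COC(OC)[C:9](=[O:3])[N-:1][N+:7]#[C:5]c1ccccc1` contains an open chain of five labelled atoms, running O3, C9, N1, N7, C5. C9 carries O3 by a double bond and is joined to N1 by a single bond. N1 bears a formal negative charge and is bonded to N7, which bears a formal positive charge. The two formal charges cancel, so the molecule is neutral overall. N7 is joined to C5 by a triple bond, and the phenyl group is the one further substituent on C5. C9 and O3 make up the carbonyl of the acyl part, while N1, N7 and C5 make up the nitrile imine part. O3 and C5 stand at the two ends of the chain and share no bond as drawn.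

C5-O3 forms and joins these two ends, so a five-membered ring closes. No bond is marked as breaking, and the other three changes are changes of bond order. Written with alternating bonds, the ring shows that N1-C9 rises to a double bond and C9-O3 drops to a single bond, while C5-N7 passes from a triple bond to a double bond. What is new in the product `COC(OC)[c:9]1[n:1][n:7][c:5](-c2ccccc2)[o:3]1` is the neutral 1,3,4-oxadiazole ring, in which O3 bridges C9 and C5, and the formal charges of N1 and N7 are gone. C9 now bears the carbon with the two methoxy groups as its ring substituent, and C5 bears the phenyl group.

B3LYP-D3(BJ)/def2-SVP for energies, geometries and harmonic frequencies alike, an ideal gas at 298.15 K and 1 atm; in this class one molecule passes through the saddle point, and barriers count from the reactant at its lowest located minimum. The Gibbs free energy of activation is the electronic barrier plus the changes in zero-point energy and thermal enthalpy, plus the entropy term, which is minus the temperature times the change in entropy. This reaction's barrier: 5.7 kcal/mol in electronic energy, 6.7 kcal/mol in free energy; the correction is +1.0 kcal/mol. By itself the entropy term is +1.9 kcal/mol: on one molecule's way to the saddle point, translation and nearly all rotation stay as they were. Over 97 counted reactions of the class: a median of +0.8 kcal/mol, +0.4 kcal/mol to +1.4 kcal/mol for four in five; here it lies inside that range. Adding 0.8 kcal/mol to the electronic barrier of each of these reactions gave the one in free energy to within 0.6 kcal/mol in at least four cases in five: the margin to keep. 5.7 kcal/mol plus 0.8 kcal/mol makes 6.5 kcal/mol; computed: 6.7 kcal/mol; the gap, 0.2 kcal/mol, lies inside the margin.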